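Picture what the forecaster had on the desk: the drawn structures, the list of bonds that change, and the method. What was missing? Every number. Look at what it saw. The reactant is `C/[C:3](=[N:1]\N)[C@@:5](C)(O)[NH2:8]`, an open chain in which C3 is joined to N1 by a double bond, and the neighbouring carbon C5 carries a methyl group, a hydroxyl group and the amino nitrogen N8. The product is `C[C@@:3]1([NH2:8])[N:1](N)[C@@:5]1(C)O`, where C3, N1 and C5 make a ring of three atoms. So C3-N8 forms, C5-N1 forms, and C5-N8 breaks, all in the same step.

How did the reasoning go from there? The forecaster pictured N8 bridging C3 and C5 about midway. It reasoned that N1 would have to bend toward C5 until the small ring was largely assembed, because the migrating group could settle only then. The contact between C5 and N1 was therefore expected to be fairly short already at the saddle point. The forecaster thought that closing a small ring and giving up the conjugation of the open chain should cost energy, and it inferred that the saddle point would lie toward the product side. The hydroxyl group and the methyl groups were thought to help a partly positive C5, but the forecaster judged that this help would not make the migration cheap. It also reasoned that attacking a neighbouring atom should be geometrically costly. From all this it expected a high barrier.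

Now turn to the optimised saddle point, where the reacting atoms form a ring of four atoms. Where does the migrating nitrogen stand relative to its new carbon? The structure has C3-N8 measuring 1.59 Å at the transition state. On that distance, the forecast of 2.05 Å for C3-N8 came out 0.46 Å too long. And the ring closure? The other new contact appears as C5-N1 measuring 2.34 Å. The forecast of 1.95 Å for C5-N1 came out 0.39 Å too short. The bond that is given up shows C5-N8 measuring 2.07 Å.

Lengths are one way of looking; you can also ask how far each bond has travelled. A word on definitions: bond orders are Wiberg bond orders in the IAO basis and charges are IAO charges, at B3LYP-D3(BJ)/def2-SVP. With these in hand, C3-N8 stands at 68% of its change in bond order at the transition state, and C5-N8 stands at 67% of its change in bond order. For the ring-closing bond, C5-N1 stands at 8% of its change in bond order. What does that make of the whole? On average the three forming and breaking bonds stand at 47% of their change in bond order. As to where the saddle point lies along the path, the blind forecast that the transition state would be late does not hold: this is a central transition state.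

What moves as the system crosses the top? The saddle point has a single imaginary frequency of 422i cm-1, and in that motion C5-N8 makes up 67% of the stretching of the three forming and breaking bonds in the imaginary mode.

Only the height is left. You need the convention for it: barriers are counted from the minimum at the reactant end of the path; unless something else is named they are given in electronic energy, in the gas phase, at ωB97M-V/def2-TZVP//B3LYP-D3(BJ)/def2-SVP. The climb from the open chain comes out as a barrier of 76.1 kcal/mol in electronic energy above the minimum at the reactant end of the path at ωB97M-V/def2-TZVP//B3LYP-D3(BJ)/def2-SVP in the gas phase. For the height, then, the blind forecast of 58.0 kcal/mol for the barrier in electronic energy above the minimum at the reactant end of the path at ωB97M-V/def2-TZVP//B3LYP-D3(BJ)/def2-SVP in the gas phase came out 18.1 kcal/mol too low.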